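Student: Which bonds have to be made and broken in `C[O:4][C:2]Cl.COC(OC)[SiH:9](C)C>>COC(OC)[Si:9](C)(C)[C@H:2](Cl)[O:4]C`, and what does each molecule bring to them?

Tutor: Two bonds have to be made, C2-Si9 and C2-H9, and one has to be broken, Si9-H9. As drawn, from left to right, this step is an insertion of a singlet carbene into the Si-H bond of a hydrosilane. Take the left side one molecule at a time. The carbene is `C[O:4][C:2]Cl`, a neutral molecule whose C2 has two neighbours and no hydrogen: a chlorine atom and the oxygen O4 of a methoxy group, with C2 as the atom that takes up both new bonds. The hydrosilane is `COC(OC)[SiH:9](C)C`, and its Si9 carries H9, two methyl groups and a dimethoxymethyl group; H9 is the atom that this molecule hands over to C2. The right side holds one molecule, `COC(OC)[Si:9](C)(C)[C@H:2](Cl)[O:4]C`, in which the two reactants are joined through the new C2-Si9 bond. The former H9 is bonded to C2 on this side and has no bond to Si9. C2 here has four neighbours, all different: Si9, H9, the chlorine atom and O4. The drawing gives this new stereocentre at C2 one defined configuration.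

The class is one in which two molecules become one; the geometries, the harmonic frequencies and the energies all come from one level, B3LYP-D3(BJ)/def2-SVP in the gas phase; each reaction energy is the difference between the separate, relaxed molecules of the two sides: what the product side has, less what the reactant side has; 298.15 K, every species an ideal gas at 1 atm; the entropy term means minus the temperature times the entropy of the product side less that of the reactant side, so lost entropy shows as a plus. This step's reaction energy is -66.5 kcal/mol in electronic energy and -50.6 kcal/mol in free energy: a correction of +15.9 kcal/mol. The entropy term alone comes to +12.0 kcal/mol: the product is one molecule where two moved and turned freely, and that motion is now vibration; zero-point energy and thermal enthalpy account for the other +3.9 kcal/mol of the correction. For the 30,148 computed steps of whatever class in which two molecules become one, the largest with 28 non-hydrogen atoms, the corrections have +18.1 kcal/mol as their median, and four in five of them lie from +16.0 kcal/mol to +19.8 kcal/mol; where no class is known, the rule by the count of molecules serves: add 18.1 kcal/mol to the electronic reaction energy and keep a margin of 2.1 kcal/mol. That margin comes from the classes counted, most of them cycloadditions, and does not hold for every class: many steps that join two molecules add only about 15 kcal/mol. In this one class 41 steps are counted: median correction +16.6 kcal/mol, four fifths of them between +15.4 kcal/mol and +18.3 kcal/mol; the step told here stands inside that range. The class's own rule puts the reaction energy in free energy of a further step of the class at its electronic reaction energy plus 16.6 kcal/mol, margin 1.7 kcal/mol (that range's widest reach from the median: at least four in five of the counted corrections are inside that margin); what the margin covers is the correction's spread, not the error of a reaction energy. On this step the rule by the count of molecules gives -48.4 kcal/mol against -50.6 kcal/mol computed: 2.2 kcal/mol apart, outside the count's margin of 2.1 kcal/mol. With the class known, -66.5 kcal/mol plus 16.6 kcal/mol comes to -49.9 kcal/mol, which leaves 0.7 kcal/mol to the computed -50.6 kcal/mol, inside the class's margin of 1.7 kcal/mol; here the class's rule comes nearer.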